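We start at the reactant end of the path, with every bond still as drawn: `Cl[C:8]#[N+:4][O-:7].CC1(C)CC(C)(C)[C:3]1=[S:1]>>CC1(C)CC(C)(C)[C:3]12[O:7][N:4]=[C:8](Cl)[S:1]2`. The left-hand molecule is a short chain: a chlorine on C8, a triple bond from C8 to N4, and a single bond from N4 to O7, with a formal plus charge on N4 and a formal minus charge on O7. The right-hand molecule is built on a four-membered carbon ring that carries four methyl groups. The ring atom C3 has a double bond to S1, and the two ring carbons next to C3 each hold two of the methyl groups. The step drawn here, read from left to right, is a 1,3-dipolar cycloaddition of a nitrile oxide to a thiocarbonyl group.

Reading across the arrow, two bonds form: C8-S1 and O7-C3. C8 and O7, the outer atoms of the three-atom unit C8, N4, O7, each take one atom of the double bond between C3 and S1. The new ring runs C3, O7, N4, C8, S1 and back to C3, and C3 now stands in both rings. S1-C3 drops to a single bond, C8-N4 drops to a double bond, and the chlorine stays on C8. Two things matter to anyone planning this step: how high the barrier is, and how the two new bonds share the work.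

To follow the bonds, by bond order is meant the Wiberg bond order in the IAO basis, by charge the IAO charge. For the energies, unless something else is named, an energy here is an electronic energy at B3LYP-D3(BJ)/def2-SVP in the gas phase and a barrier is counted from the complex of the two partners.

Where on the way does the transition state lie? The transition state is reached at 26% of the stretch of the path in which the bonds change. How high is the barrier? The calculation gives a 7.9 kcal/mol barrier in electronic energy above the complex of the two partners at B3LYP-D3(BJ)/def2-SVP in the gas phase. Right beside it stands an 11.0 kcal/mol barrier in electronic energy above the complex of the two partners at ωB97M-V/def2-TZVP//B3LYP-D3(BJ)/def2-SVP in the gas phase. The bonds to look at are C8-S1 and O7-C3: the point at 26% of the stretch of the path in which the bonds change has an electronic energy at B3LYP-D3(BJ)/def2-SVP in the gas phase of 7.9 kcal/mol above the complex of the two partners, with 2.40 Å for C8-S1 (bond order 0.28), 2.65 Å for O7-C3 (0.16).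

How far have C8-S1 and O7-C3 come between them at the transition state? The two forming bonds have made 22% of their change in bond order at the transition state, on average: by that measure (under 40% early, over 60% late) it is early; where it lies on the way, in per cent of the stretch, is another measure. The path has a single stage.

Do C8-S1 and O7-C3 change together or one after the other? Along the path O7-C3 lags behind C8-S1. Bond by bond, C8-S1 reaches half of its change at 42% of the stretch of the path in which the bonds change, and O7-C3 reaches half of its change at 60% of that stretch.

Now C8-S1 and O7-C3 once more: the point at 100% of the stretch of the path in which the bonds change has an electronic energy at B3LYP-D3(BJ)/def2-SVP in the gas phase of 32.3 kcal/mol below the complex of the two partners, with 1.79 Å for C8-S1 (bond order 1.02), 1.53 Å for O7-C3 (0.87). From the point at 100% of that stretch the energy has 7.0 kcal/mol yet to fall to the minimum at the product end of the path. For the whole step the calculation arrives at a -39.3 kcal/mol reaction energy in electronic energy between the minima at the two ends of the path at B3LYP-D3(BJ)/def2-SVP in the gas phase. For steps of this kind the more reliable ωB97M-V/def2-TZVP puts the reaction energy about 10 kcal/mol lower than B3LYP-D3(BJ)/def2-SVP does, which would make it about -49 kcal/mol for this step.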